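Look at the groups around the reacting atoms in `N#CC[C:3]#[N+:1][S-:2].C[C:5](C)=[CH:4]CC#N>>C[C:5]1(C)[C:3](CC#N)=[N:1][S:2][C@H:4]1CC#N`. On the left, C3 carries a cyanomethyl group and is triply bonded to N1, and N1 in turn bears S2. N1 has the formal positive charge and S2 the formal negative one. In the partner, C5 carries two methyl groups, and its double-bond neighbour C4 carries one hydrogen and a second cyanomethyl group.

Which bonds have to change? C3-C5 forms and S2-C4 forms. C5-C4 drops to a single bond, and C3-N1 is drawn triple on the left and double on the right.

The step drawn here, read from left to right, is a 1,3-dipolar cycloaddition of a nitrile sulfide to an alkene.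

So how high is the barrier of this step? And is that height one number, or does it depend on what you choose to count? You need a convention before you can answer. Unless something else is named, an energy here is an electronic energy at ωB97M-V/def2-TZVP on geometries from B3LYP-D3(BJ)/def2-SVP in the gas phase, and a barrier is counted from the separated molecules. On that convention, the saddle point has a barrier in electronic energy above the separated molecules at ωB97M-V/def2-TZVP//B3LYP-D3(BJ)/def2-SVP in the gas phase that comes to 7.6 kcal/mol.

Now walk through the kinds of energy, starting from that bare electronic figure. What does the zero-point energy do? With it, the step has a barrier in electronic energy with zero-point energy above the separated molecules at ωB97M-V/def2-TZVP//B3LYP-D3(BJ)/def2-SVP in the gas phase that comes to 8.8 kcal/mol. At the level of the geometries, going from electronic energy to electronic energy with zero-point energy at B3LYP-D3(BJ)/def2-SVP in the gas phase raises the barrier, counted from the separated molecules, by 1.2 kcal/mol.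

The enthalpy of activation is the enthalpy of the transition state minus that of the reactants, so it carries the zero-point and thermal terms and the pressure-volume term. For this step you get a barrier in enthalpy above the separated molecules at ωB97M-V/def2-TZVP//B3LYP-D3(BJ)/def2-SVP in the gas phase that comes to 8.1 kcal/mol.

And free energy? The saddle point now stands at a barrier in free energy (harmonic, 1 atm) above the separated molecules at ωB97M-V/def2-TZVP//B3LYP-D3(BJ)/def2-SVP in the gas phase that comes to 23.6 kcal/mol. Treat the low modes differently and you find a barrier in free energy (low modes after Grimme, 1 atm) above the separated molecules at ωB97M-V/def2-TZVP//B3LYP-D3(BJ)/def2-SVP in the gas phase that comes to 23.5 kcal/mol. Return to harmonic modes and change the standard state, and the step shows a barrier in free energy (harmonic, 1 M) above the separated molecules at ωB97M-V/def2-TZVP//B3LYP-D3(BJ)/def2-SVP in the gas phase that comes to 21.7 kcal/mol. Make both choices and you arrive at a barrier in free energy (low modes after Grimme, 1 M) above the separated molecules at ωB97M-V/def2-TZVP//B3LYP-D3(BJ)/def2-SVP in the gas phase that comes to 21.6 kcal/mol. Seen from the level of the geometries, going from electronic energy to free energy (low modes after Grimme, 1 M) at B3LYP-D3(BJ)/def2-SVP in the gas phase raises the barrier, counted from the separated molecules, by 14.0 kcal/mol.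

Now leave the kind of energy alone and vary the level of theory. Keeping the structures of the saddle point and of the minima on both sides as B3LYP-D3(BJ)/def2-SVP gave them, the barrier in electronic energy above the separated molecules in the gas phase is 2.3 kcal/mol at B3LYP-D3(BJ)/def2-SVP, 2.8 kcal/mol at B3LYP-D3(BJ)/6-31G(d), 6.5 kcal/mol at M06-2X/6-31G(d), 8.7 kcal/mol at M06-2X/def2-TZVP and 7.6 kcal/mol at ωB97M-V/def2-TZVP. How does each level compare with the one that produced the geometries? Set against B3LYP-D3(BJ)/def2-SVP, B3LYP-D3(BJ)/6-31G(d)//B3LYP-D3(BJ)/def2-SVP moves the barrier, counted from the separated molecules, by 0.5 kcal/mol, which counts as about the same, both in electronic energy in the gas phase. Set against B3LYP-D3(BJ)/def2-SVP, M06-2X/6-31G(d)//B3LYP-D3(BJ)/def2-SVP raises the barrier, counted from the separated molecules, by 4.2 kcal/mol, both in electronic energy in the gas phase. Set against B3LYP-D3(BJ)/def2-SVP, M06-2X/def2-TZVP//B3LYP-D3(BJ)/def2-SVP raises the barrier, counted from the separated molecules, by 6.4 kcal/mol, both in electronic energy in the gas phase.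

Where does the step lead? It leads to `CC1(C)C(CC#N)=NS[C@H]1CC#N`, a five-membered ring. The step shows a reaction energy in electronic energy between the minima at the two ends of the path at B3LYP-D3(BJ)/def2-SVP in the gas phase that comes to -34.9 kcal/mol. The step has a reaction energy in electronic energy between the minima at the two ends of the path at ωB97M-V/def2-TZVP//B3LYP-D3(BJ)/def2-SVP in the gas phase that comes to -45.6 kcal/mol.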